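Which bonds change in `[CH2:5]=[S+:1][O-:4].COC(=O)[CH:7]=[CH2:2]>>COC(=O)[C@@H:7]1[O:4][S:1][CH2:5][CH2:2]1`, and how high is its barrier?

The bonds to make are C5-C2 and O4-C7; C5-S1 drops to a single bond, and C2-C7 drops to a single bond. The step drawn here, read from left to right, is a 1,3-dipolar cycloaddition of a sulfine (a thiocarbonyl oxide) to an alkene. Let us take the two molecules in turn. The sulfine `[CH2:5]=[S+:1][O-:4]` is a chain of three heavy atoms: C5, S1 and O4. C5 is a methylene end, carrying two hydrogens and a double bond to S1. S1 bears a formal positive charge and holds O4 by a single bond, and O4 bears a formal negative charge. The two ends of the chain are C5 and O4, and these are the atoms that take up the new bonds. The alkene `[CH2:2]=[CH:7]C(=O)OC` has C2 as its methylene end, with two hydrogens, joined by a double bond to C7. C7 carries one hydrogen and the methyl ester group, attached through the ester's carbonyl carbon. The methylene end of the sulfine meets the methylene end of the alkene, at C5 and C2. The oxygen of the sulfine meets the carbon that bears the ester group, at O4 and C7. At the saddle point the reacting atoms form a ring of five atoms, and the shape there is exo, with the ester's carbonyl group s-cis to the C2-C7 double bond. The product `COC(=O)[C@H:7]1[CH2:2][CH2:5][S:1][O:4]1` holds a five-membered ring of O4, S1, C5, C2 and C7, closed by the two new bonds, with the formal charges gone. C7 now bears O4, the ester group and one hydrogen, and it is a stereocentre, drawn with one configuration.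

Geometries from B3LYP-D3(BJ)/def2-SVP; on them electronic energies in the gas phase, barriers from the separated molecules. 4.9 kcal/mol at B3LYP-D3(BJ)/def2-SVP, 16.5 kcal/mol at ωB97M-V/def2-TZVP: this step's barrier moves by +11.6 kcal/mol between the two. Among the 423 steps of its class computed alike the median move is +11.7 kcal/mol; between +10.7 kcal/mol and +12.6 kcal/mol lie eight of ten: this step lies inside that span. The barrier at B3LYP-D3(BJ)/def2-SVP with the class's median added came within 1.0 kcal/mol of the barrier at ωB97M-V/def2-TZVP in eight of ten or more of these steps: allow for as much on a next step of the class. Tried on this step: 16.6 kcal/mol expected, 16.5 kcal/mol found at ωB97M-V/def2-TZVP: off by 0.1 kcal/mol, inside the allowance.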